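We begin at the reactant end of the path, before any bond has started to change, with the step as drawn: `O=[c:5]1[o:7][c:6](-c2ccc(-c3cccc(F)c3)s2)[n:8][s:9]1>>O=[C:5]=[O:7].Fc1cccc(-c2ccc([C:6]#[N+:8][S-:9])s2)c1`. As drawn, from left to right, this step is a loss of carbon dioxide from a 1,3,4-oxathiazol-2-one to a nitrile sulfide.

The reactant, `O=[c:5]1[o:7][c:6](-c2ccc(-c3cccc(F)c3)s2)[n:8][s:9]1`, is a neutral molecule built around a five-membered ring. Taken in order, the ring atoms are C5, O7, C6, N8 and S9, and S9 closes back onto C5. C5 is the carbonyl carbon: it carries an exocyclic oxygen and has O7 and S9 as its ring neighbours. C6 stands between O7 and N8, joined to N8 by the double bond of the ring as drawn. C6 also bears the one carbon substituent on the ring, a thiophene joined through a carbon next to the thiophene sulfur. The other carbon next to that sulfur carries a phenyl ring, and this phenyl ring has a fluorine meta to the junction. The fluorine therefore stands on the outermost ring, several bonds away from the reacting atoms. N8 and S9 bear no substituent, and each is bonded to its two ring neighbours alone.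

Two ring bonds break in this step, C6-O7 and S9-C5, and these two share no atom. Cutting both divides the ring into two fragments. One fragment holds C5, O7 and the exocyclic oxygen, and it is carbon dioxide, `O=[C:5]=[O:7]`. In it, C5-O7 rises to a double bond, and C5 ends up doubly bound to both of its oxygens. The other fragment holds C6, N8 and S9 with the whole aryl substituent still on C6, and it is the nitrile sulfide `Fc1cccc(-c2ccc([C:6]#[N+:8][S-:9])s2)c1`. In it, C6-N8 rises to a triple bond, N8 stays joined to S9, and S9 becomes the terminal atom of the chain. This fragment carries formal charges as drawn, plus on N8 and minus on S9, whereas the reactant carries none. Between atoms that were unbonded in the reactant, nothing new is drawn. One molecule enters the step and two leave it.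

Energies are electronic, at B3LYP-D3(BJ)/def2-SVP in the gas phase, counted from the minimum at the reactant end of the path; how far a bond has come means the share made of its change in Wiberg bond order between the path's two ends. 34.0 kcal/mol up to the saddle point, +7.7 kcal/mol from end to end of the path. At the saddle point C6-O7 measures 2.04 Å (bond order 0.27) and S9-C5 measures 2.20 Å (bond order 0.52). 62%: so far, on the mean, the two breaking bonds have come at the saddle point; over 144 steps of the class, computed alike, the median is 62%, and the middle eight tenths run from 61% to 62%: this step lies at the upper edge of that span, within a point of its end. Cut in two at their median reaction energy, +8.4 kcal/mol, these steps stand so: the less uphill half has its saddle points at a median of 62%, the other half at 62%: within a point of each other: in this class the two halves do not part; this step is of the less uphill half. Its class beside two others computed alike, in the order of their median reaction energies; each gives that median and the median of how far the bonds have come at the saddle points: a 1,3-dipolar cycloaddition of a nitrile sulfide to an alkene, 662 steps: -34.8 kcal/mol, 27%; a 1,3-dipolar cycloaddition of a nitrone to an imine, 39 steps: -12.6 kcal/mol, 44%; this step's class, 144 steps: +8.4 kcal/mol, 62%. Over the steps of this step's class the bond in C6-O7's place is the further along at the saddle point in 100 of every 100, the one in S9-C5's place in 0; in 0 the two are level or no call can be made; in this step C6-O7 is the further along. In this step's class the bonds have come within one point of the class's median in eight of ten or more of the steps: so much to allow for on a next step of the class. With the geometries unchanged, a better level, ωB97M-V/def2-TZVP, gives this step a barrier of 42.2 kcal/mol and a reaction energy of +17.9 kcal/mol. At ωB97M-V/def2-TZVP the median reaction energy for this step's class would be about +17 kcal/mol in place of +8.4 kcal/mol. At ωB97M-V/def2-TZVP the median reaction energy for the 1,3-dipolar cycloaddition of a nitrile sulfide to an alkene would be about -45 kcal/mol in place of -34.8 kcal/mol.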